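The bonds change in a ring of five reacting atoms at the saddle point of this reaction: `C/[N:3]=[N+:1](\C)[N-:2]C(=O)C(F)(F)F.COC[C:6]#[CH:9]>>COC[C:6]1=[CH:9][N:3](C)[N:1](C)[N:2]1C(=O)C(F)(F)F`. The step drawn here, read from left to right, is a 1,3-dipolar cycloaddition of an azimine to an alkyne.

Notes to self: take the two molecules one at a time. The azimine, `C/[N:3]=[N+:1](\C)[N-:2]C(=O)C(F)(F)F`, is an open chain of three nitrogens, with N1 in the middle and N3 and N2 at the ends. N3 carries a methyl group and is joined to N1 by a double bond. N1 carries another methyl group and the formal positive charge. N2 has the formal negative charge, is joined to N1 by a single bond, and bears an acyl group: a carbonyl carbon with a trifluoromethyl group on it.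

The alkyne, `COC[C:6]#[CH:9]`, has its triple bond between C6 and C9. C9 is the terminal carbon and bears one hydrogen. C6 bears a methylene group, and that methylene carries a methoxy group.

Now the pairing of the ends. N3 goes to C9, the carbon with the hydrogen. N2 goes to C6, the carbon with the ether side chain. So N3-C9 forms and N2-C6 forms: two new bonds, each from nitrogen to carbon, and no bond breaks as drawn. N3-N1 drops to a single bond. C9-C6 drops to a double bond.

The product, `COC[C:6]1=[CH:9][N:3](C)[N:1](C)[N:2]1C(=O)C(F)(F)F`, is a neutral ring of five atoms, three nitrogens in a row closed by two carbons. In the new ring N3 and N1 each keep their methyl group, N2 its acyl group, C6 its ether side chain and C9 its hydrogen.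

B3LYP-D3(BJ)/def2-SVP, gas phase, for energies, geometries and harmonic frequencies alike; in this class two molecules meet at the saddle point, and both barriers count from the separated molecules. Zero-point energy is what a molecule's vibrations keep at absolute zero; a barrier takes in its change from starting point to saddle point. The barrier goes from 3.5 kcal/mol in electronic energy to 4.4 kcal/mol with zero-point energy: by +0.9 kcal/mol. 338 reactions of the class are counted: their median correction is +1.0 kcal/mol, and four of five run from +0.7 kcal/mol to +1.3 kcal/mol. A margin of 0.3 kcal/mol around the electronic barrier plus 1.0 kcal/mol took in at least four in five of these reactions: keep it for a further reaction. Here: 4.5 kcal/mol by the sum, 4.4 kcal/mol by the calculation: 0.1 kcal/mol apart, inside the margin.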